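At the reactant end of the path, before any bond has started to change, the step stands as drawn: `CC(C)(C)[N:2]=[N+:8]=[N-:7].C1[CH:9]=[CH:4]1>>CC(C)(C)[N:2]1[N:8]=[N:7][C@@H:4]2C[C@H:9]12`. As drawn, from left to right, this step is a 1,3-dipolar cycloaddition of an azide to an alkene.

What are the two molecules at this end? The azide is tert-butyl azide, `CC(C)(C)[N:2]=[N+:8]=[N-:7]`, with a chain of three nitrogens. N2 is the inner nitrogen, bonded to the tert-butyl group. N8 is the central nitrogen and carries the formal positive charge. N7 is the terminal nitrogen and carries the formal negative charge. The alkene is cyclopropene, `C1[CH:9]=[CH:4]1`, a ring of three carbons. C9 and C4 are the two ends of its double bond, and the third ring member is a methylene carbon joined to both of them.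

What sits on the reacting atoms? N2 bears the tert-butyl group, whose quaternary carbon holds three methyl groups. N8 and N7 bear no substituent. C9 and C4 each bear one hydrogen, and each is bonded to the ring methylene, so the two alkene carbons are alike as drawn. The two ends of the azide are unlike: one is substituted and the other is bare.

Which bonds form? Two bonds form, both between the two molecules. N2-C9 is a new bond, joining the substituted end of the azide to one alkene carbon. N7-C4 is a new bond, joining the bare end to the other alkene carbon.

Which bonds change inside the two molecules? N2-N8 drops to a single bond. C9-C4 drops to a single bond, and it stays in the three-membered ring with the methylene carbon. N8-N7 is drawn as a double bond in the azide and in the product alike.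

What stands at the far end of the path? The product is `CC(C)(C)[N:2]1[N:8]=[N:7][C@@H:4]2C[C@H:9]12`, a bicyclic molecule. A five-membered ring of N2, N8, N7, C4 and C9 shares the C9-C4 bond with the three-membered ring. The tert-butyl group stays on N2, C4 and C9 each keep one hydrogen, and the formal charges on N8 and N7 are gone.

What lies between these two ends? At the saddle point the reacting atoms form a ring of five atoms: N2, N8, N7, C4 and C9. How far have N2-C9 and N7-C4 come there, and how high is the climb to it?

A bond's progress is the share made of its change in Wiberg bond order from end to end of the path; the energies, electronic, in the gas phase, at B3LYP-D3(BJ)/def2-SVP, count from the complex of the two partners. This step's barrier is 13.6 kcal/mol and its reaction energy -47.9 kcal/mol. The saddle point in numbers: N2-C9 2.23 Å (bond order 0.27) and N7-C4 2.23 Å (bond order 0.28). On the mean the two forming bonds have come 26% of their way at the saddle point; the 434 steps of its class computed alike show a median of 35%, eight of ten between 26% and 39%: this step lies at the lower edge of that span, within a point of its end. Of these steps the half with a reaction energy of -21.0 kcal/mol or under has its saddle points at a median of 34%, the other half at 37%: in this class the bonds have come less far at the saddle points of the more downhill steps; this step is of the more downhill half. Three classes, computed alike and ordered by their median reaction energies, each with that median and, behind it, the median of how far the bonds have come at its saddle points: a 1,3-dipolar cycloaddition of a nitrile imine to an alkyne, 149 steps: -107.9 kcal/mol, 15%; this step's class, 434 steps: -21.0 kcal/mol, 35%; a 1,3-shift of a silyl group from nitrogen to oxygen, 46 steps: +9.2 kcal/mol, 51%. Within 9 points of the median of this step's class: there lie eight of ten or more of its steps, and so much a next step of the class has to allow for; less far the more downhill that next step is.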